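The bonds to settle in `COc1cccc(-c2ccc[c:7]([N+:8]#[C-:1])c2)c1>>COc1cccc(-c2ccc[c:7]([C:1]#[N:8])c2)c1` are two: C7-C1 forms and C7-N8 breaks. Read the way a synthetic chemist reads a scheme, this is an isomerisation: starting material and product hold the same atoms, nothing comes in and nothing leaves.

C7 is a carbon of one of the two benzene rings. In the starting material it carries the nitrogen N8, and N8 is bonded in turn to the terminal carbon C1, so the group on the ring is an isocyano group, drawn with a formal plus on N8 and a formal minus on C1. In the product the same ring carbon carries C1, N8 stands at the outer end, and the group is a cyano group with no formal charges. The two atoms of the group stay joined by a triple bond as drawn on both sides, so the group simply ends up on the ring the other way round.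

Count the bonds at C7: in both structures it has two ring neighbours and one atom outside the ring, and what changes is which atom that is. The rest of the drawing stays put. The ring that bears the group is linked by a single carbon-carbon bond to a second benzene ring, and that link stands meta to C7. The second ring carries a methoxy group, meta to the link. Both rings are six-membered, neither opens, and no hydrogen moves. Reactant and product differ in this one group alone.

The three atoms to watch are therefore C7, N8 and C1. The practical question is how high the pass is between these two structures, with one saddle point and a minimum on each side.

Energies are electronic, at B3LYP-D3(BJ)/def2-SVP; the barrier is counted from the minimum at the reactant end of the path; each number in a solvent rests on single points at the gas-phase geometries and is set against the gas phase; 0.5 kcal/mol or less counts as about the same. The calculation gives this step a barrier of 42.1 kcal/mol in the gas phase. The conductor-like model raises the barrier by 0.3 kcal/mol in acetonitrile and raises it by 0.2 kcal/mol in toluene: both count as about the same as in the gas phase. SMD lowers the barrier by 0.5 kcal/mol in acetonitrile and lowers it by 0.3 kcal/mol in toluene: both count as about the same as in the gas phase. The two continuum models part most for acetonitrile: SMD gives a barrier 0.8 kcal/mol lower than the conductor-like model. Charges are IAO charges. As drawn, C7 is the ring carbon that bears the group, N8 is the nitrogen of that group and C1 its terminal carbon, and at these atoms C7-C1 forms and C7-N8 breaks. The labelled atoms bear about as much charge, whatever its sign, at the transition state as at the reactant end of the path. Of every 100 steps computed alike whose labelled atoms bear about as much charge, signs aside, at the transition state, acetonitrile in the conductor-like model lowers the barrier in 51, leaves it about the same in 33 and raises it in 16: this step is one of the 33 with about the same barrier; in SMD acetonitrile leaves this step's barrier about the same.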